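Which bonds are new and which are gone in the step `Brc1ccc(C[C:4]#[CH:9])cc1.Cl[B:1](Cl)[Cl:3]>>Cl[B:1](Cl)/[C:4](Cc1ccc(Br)cc1)=[CH:9]\[Cl:3]`, and what stands at its reacting atoms? The internal alkyne carbon C4 carries a methylene group, and that methylene joins it to a benzene ring with a bromine atom opposite the point of attachment, while the terminal alkyne carbon C9 carries one hydrogen atom. B1, the boron atom of the second reactant, carries three chlorine atoms, and Cl3 is one of them. As drawn, from left to right, this step is a haloboration of an alkyne, boron and the halogen adding to one side over four centres. The left side holds two molecules, the terminal alkyne and boron trichloride. The right side holds one molecule, a chlorinated alkene that bears a dichloroboryl group. C4-B1 forms at the internal carbon, and C9-Cl3 forms at the terminal carbon. B1-Cl3 breaks, and the chlorine atom Cl3 passes from boron to carbon. On the right B1 has three bonds, as on the left: two to chlorine atoms and the new one to C4. C4-C9 is a triple bond on the left and a double bond on the right. Across that double bond, B1 on C4 and Cl3 on C9 stand cis as drawn. Throughout this class two molecules become one; both reaction energies are differences between the separate, relaxed molecules of the two sides, product side less reactant side; the geometries, the harmonic frequencies and the energies all come from one level, B3LYP-D3(BJ)/def2-SVP in the gas phase. For this step the calculation gives a reaction energy of -21.6 kcal/mol in electronic energy and of -18.9 kcal/mol with zero-point energy: its correction is +2.7 kcal/mol. The correction is a change in zero-point energy, the energy that every vibration keeps even at absolute zero: one molecule made from two has more vibrations than the two had together. Over all 30,156 computed steps in which two molecules become one, whatever their class, none larger than 28 non-hydrogen atoms, the corrections have +4.5 kcal/mol as their median, and four in five of them lie from +3.4 kcal/mol to +5.6 kcal/mol; for a step whose class is not counted, that gives the rule by the count of molecules: electronic reaction energy plus 4.5 kcal/mol, margin 1.1 kcal/mol. That margin comes from the classes counted, most of them cycloadditions, and holds less often outside them. The 87 steps counted for this class have their median correction at +2.7 kcal/mol, and four in five of the corrections lie between +2.4 kcal/mol and +3.0 kcal/mol; this step lies inside that range. The class's rule gives a further step's reaction energy with zero-point energy as its electronic reaction energy plus 2.7 kcal/mol, and its margin is 0.3 kcal/mol (how far that range reaches from its median: at least four in five of the counted steps stay within that margin); neither margin says how accurate a reaction energy is at this level: each measures the spread of the correction. On this step, by the count of molecules alone, -21.6 kcal/mol plus 4.5 kcal/mol gives -17.1 kcal/mol, which lies 1.8 kcal/mol from the computed -18.9 kcal/mol: outside the count's margin of 1.1 kcal/mol. The class's rule on this step: -21.6 kcal/mol plus 2.7 kcal/mol gives -18.9 kcal/mol, which is the computed value to the tenth; of the two the class's rule lands nearer.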